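Exam question: for the step `C[CH:2]=[CH2:9].CO[CH:3](C)/[N:7]=[N:6]/C>>CO/[C:3](C)=[N:7]\[N:6](C)[CH:2](C)[CH3:9]`, how high is the barrier and what does the transition state look like?

The forecaster could see the structures, the bonds that change, the level and the medium, and it could see no number of the calculation. Partner A is `C/[N:6]=[N:7]/[CH:3](C)OC`, which bears C3, N6, N7 and H3, and partner B is `[CH2:9]=[CH:2]C`, which bears C2 and C9. On partner A, C3 carries a methoxy group, a methyl group and H3, and it is joined to N7, which is doubly bonded to N6; N6 bears a methyl group. On partner B, C2 carries a methyl group and is doubly bonded to the methylene end C9. The reacting atoms C3, H3, C9, C2, N6 and N7 make up a ring of six atoms at the transition state. Two bonds form, C9-H3 and C2-N6, and C3-H3 breaks. C3-N7 rises to a double bond, N6-N7 drops to a single bond, and C2-C9 drops to a single bond.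

The forecaster pictured one cyclic ene event, with partner A as the ene and partner B as the enophile. It reasoned that the methoxy group on C3 would weaken C3-H3 and help the barrier. It thought that partner B would give little assistance for want of an electron-withdrawing group. It expected the step to be clearly exothermic, which should keep the barrier from becoming extreme. From these points the forecaster inferred a figure for the barrier. The forecaster expected H3 to stand roughly midway between C3 and C9. It expected the heavier C2-N6 bond to be still long. The forecaster concluded that the transition state would be central, with bonds partly made and partly broken in balanced fashion.

Turning to the calculation, barriers are counted from the separated molecules; unless something else is named they are given in electronic energy, in the gas phase, at ωB97M-V/def2-TZVP//B3LYP-D3(BJ)/def2-SVP. In the computed path, with the saddle point and the minima on both sides kept as optimised at B3LYP-D3(BJ)/def2-SVP, the barrier in electronic energy above the separated molecules in the gas phase comes to 23.6 kcal/mol at B3LYP-D3(BJ)/def2-SVP, 33.0 kcal/mol at M06-2X/def2-TZVP and 33.8 kcal/mol at ωB97M-V/def2-TZVP. The blind forecast of 35.0 kcal/mol for the barrier in electronic energy above the separated molecules at ωB97M-V/def2-TZVP//B3LYP-D3(BJ)/def2-SVP in the gas phase lies 1.2 kcal/mol over the calculated value and counts as a hit.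

The saddle point carries a single imaginary frequency of 1246i cm-1. The optimised structure has C9-H3 measuring 1.40 Å at the transition state, against C9-H3 measuring 1.10 Å at the product end of the path. The blind forecast of 1.45 Å for C9-H3 at the transition state is 0.05 Å longer than the calculated value and counts as a hit. The new bond to nitrogen comes with C2-N6 measuring 2.14 Å, against C2-N6 measuring 1.47 Å at the product end of the path. The blind forecast of 2.15 Å for C2-N6 at the transition state is 0.01 Å longer than the calculated value and counts as a hit. The breaking bond shows C3-H3 measuring 1.10 Å at the reactant end of the path, then C3-H3 measuring 1.34 Å at the transition state.

How far have the bonds come? For that question, the charges are IAO charges and the bond orders are of Wiberg's kind, in the IAO basis, at B3LYP-D3(BJ)/def2-SVP. The bond order of C9-H3 at the transition state, 0.41, and that of C2-N6, 0.37, are about the same. The breaking bond shows a bond order of 0.47 for C3-H3 at the transition state. Partner A has taken up 0.07 e of charge at the transition state, and partner B has given up 0.07 e of charge at the transition state. C9-H3 has covered 43% of the way to its product bond order at the transition state, C2-N6 has covered 38% of the way to its product bond order, and C3-H3 has covered 48% of the way to its product bond order. On average the three forming and breaking bonds stand at 43% of their change in bond order, with a synchronicity of 0.94 at the transition state. The blind forecast that the transition state would be central holds: this is a central transition state.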